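`[BH3-:4][NH3+:6].C[C@H](c1ccc(Br)cc1)[CH:2]=[O:1]`

H6-O1 and H4-C2 are the bonds that form, and H6-N6 and B4-H4 are the bonds that break, all four in this reaction as drawn: `[BH3-:4][NH3+:6].C[C@H](c1ccc(Br)cc1)[CH:2]=[O:1]>>[BH2:4][NH2:6].C[C@H](c1ccc(Br)cc1)[CH2:2][OH:1]`. As drawn, from left to right, this step is a transfer of two hydrogens from an amine borane to a carbonyl group.

The amine borane is `[BH3-:4][NH3+:6]`: B4 bears three hydrogens and a formal negative charge, N6 bears three hydrogens and a formal positive charge, and a single bond joins the two. Of those hydrogens, two move: H4 on B4 and H6 on N6. The other molecule is `C[C@@H]([CH:2]=[O:1])c1ccc(Br)cc1`, an aldehyde. Its carbonyl carbon C2 bears one hydrogen, is doubly bonded to O1, and is joined to a stereocentre. That stereocentre carries a methyl group, a hydrogen and a six-membered benzene ring with bromine para to the point of attachment. The stereocentre, the ring and the bromine carry no labels, and none of their bonds changes as drawn.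

H4 passes from boron to carbon: B4-H4 breaks and H4-C2 forms. H6 passes from nitrogen to oxygen: H6-N6 breaks and H6-O1 forms. The two hydrogens land on the two ends of the carbonyl group, and C2-O1 drops to a single bond. New on the right are `C[C@@H]([CH2:2][OH:1])c1ccc(Br)cc1`, a primary alcohol in which C2 bears two hydrogens and O1 one hydrogen, and `[BH2:4][NH2:6]`, in which B4 and N6 each bear two hydrogens and neither carries a formal charge.

On geometries from B3LYP-D3(BJ)/def2-SVP throughout: electronic energies in the gas phase, with barriers from the complex of the two partners. The barriers here count from the complex to which the two molecules first bind: at M06-2X/def2-TZVP it lies 10.9 kcal/mol below them, and from them the barrier would read -0.4 kcal/mol, a negative number. Between M06-2X/def2-TZVP and ωB97M-V/def2-TZVP this step's barrier moves by +2.4 kcal/mol: from 10.5 kcal/mol to 12.9 kcal/mol. Eight of ten of the 155 steps of its class computed alike show a move between +1.7 kcal/mol and +2.9 kcal/mol, with a median of +2.3 kcal/mol: this step lies inside that span. Add the class's median to a barrier at M06-2X/def2-TZVP: in eight of ten or more of these steps the sum lay within 0.6 kcal/mol of the barrier at ωB97M-V/def2-TZVP; on a next step of the class allow for as much. This step's own sum, 12.8 kcal/mol, misses its barrier at ωB97M-V/def2-TZVP by 0.1 kcal/mol: within the allowance; without the median added the miss is 2.4 kcal/mol; this step is one of the 155 steps counted.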